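`CN1C[C@H:1]([CH3:9])[C:8]1=O`

What sits at the reacting atoms as drawn? C1, a ring carbon, bears one hydrogen and a methyl group, C9, and its neighbour C8 is the carbonyl carbon of the ring, bonded to the ring nitrogen. The reaction as drawn is `CN1C[C@H:1]([CH3:9])[C:8]1=O>>CN(C[CH:1]=[CH2:9])[CH:8]=O`. The bonds that change in this step: a carbon-hydrogen bond forms, a carbon-carbon bond breaks, a carbon-hydrogen bond breaks and a carbon-carbon single bond becomes a double bond; the members of its class, steps that start from one molecule, drawn from two public data sets and recomputed here, share this pattern. Membership goes by the changing bonds and by which of them share an atom, not by what else the molecule bears; the largest member has 10 non-hydrogen atoms.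

What is the reactant? It is a lactam: a four-membered ring of the nitrogen, C8, C1 and a methylene carbon, with a second methyl group on the nitrogen.

Which bonds change, and between which atoms? H9 is one of the three hydrogens of C9. The C9-H9 bond breaks and the new C8-H9 bond forms. The C1-C8 bond breaks as well, and this opens the lactam ring between the carbonyl carbon and its carbon neighbour. C9-C1 rises to a double bond. At the saddle point, C1, C9, H9 and C8 form a ring of four atoms.

What is new in the product? It is an open chain with two new features: a formyl group, in which C8 bears the former H9, its oxygen and the nitrogen, and a terminal alkene, in which C9 is a methylene end and C1 bears one hydrogen.

In this class one molecule passes through the saddle point; level, geometries and harmonic frequencies: B3LYP-D3(BJ)/def2-SVP, gas phase; both barriers count from the minimum at the reactant end of the path. At absolute zero the vibrations still hold energy, the zero-point energy; its change up to the saddle point corrects the electronic barrier. For this step the calculation gives 98.9 kcal/mol in electronic energy and 94.5 kcal/mol with zero-point energy: its correction is -4.4 kcal/mol. Among 270 steps of this class the correction runs from -5.7 kcal/mol to -2.9 kcal/mol in four cases of five, with -3.7 kcal/mol as its median; the step told here lies inside that range. A margin of 2.0 kcal/mol around the electronic barrier less 3.7 kcal/mol took in at least four in five of these steps: keep it for a further step. Here: 95.2 kcal/mol with the median correction, 94.5 kcal/mol by the calculation: 0.7 kcal/mol apart, inside the margin.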